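`CC[C:4](C)=[N+:7]=[N-:8].C[C:2]#[C:5]Br>>CC[C@@:4]1(C)[N:7]=[N:8][C:2](C)=[C:5]1Br`

`COC(=O)[C:4](C)=[N+:7]=[N-:8].C[C:2]#[C:5]Br>>COC(=O)[C@@:4]1(C)[N:7]=[N:8][C:2](C)=[C:5]1Br`

Read from left to right, both reactions drawn here are of one class: each is a 1,3-dipolar cycloaddition of a diazo compound to an alkyne.

The alkyne is the same in both reactions: C2 carries a methyl group, C5 carries a bromine, and C2 and C5 are joined by the triple bond. The diazo unit is the same too: C4 is double-bonded to N7, N7 carries the formal positive charge, and N8 at the end of the chain carries the formal negative charge. C4 also holds one methyl group in both the ethyl member and the methoxycarbonyl member. In both, two bonds form: C4-C5 and N8-C2. C4-N7 drops to a single bond and C5-C2 drops to a double bond. No atom leaves either molecule. The one group that is changed is the other substituent on C4: an ethyl group in the ethyl member, a methoxycarbonyl group in the methoxycarbonyl member. It sits directly on C4, an atom that gains a bond. Each product is a five-membered ring of C4, N7, N8, C2 and C5, with a double bond between N7 and N8 and another between C2 and C5. The bromine stays on C5 and the methyl group on C2. C4 is the one ring atom with no double bond; it holds the methyl group and the changed group.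

Both members' barriers are counted from the separated molecules; no lower barrier is named where the two lie within 1.0 kcal/mol; both media are asked on one set of geometries, optimised in the gas phase; the numbers compared are electronic energies at B3LYP-D3(BJ)/def2-SVP.

The barriers in the gas phase are 6.4 kcal/mol for the ethyl member and 13.7 kcal/mol for the methoxycarbonyl member; the ethyl member's is the lower by 7.3 kcal/mol.

In a conductor-like polarizable continuum model of toluene the calculation gives 7.3 kcal/mol for the ethyl member and 14.4 kcal/mol for the methoxycarbonyl member; the gap is 7.1 kcal/mol, and the lower barrier is the ethyl member's.

Between the gas phase and the conductor-like model of toluene the two barriers move by +0.9 kcal/mol (the ethyl member) and +0.7 kcal/mol (the methoxycarbonyl member); the gap, the methoxycarbonyl member's barrier less the ethyl member's, goes from +7.3 kcal/mol to +7.1 kcal/mol: a move of 0.2 kcal/mol.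

For the 326 pairs counted in this class, which 312 reactions make up, by size, the median move is 0.9 kcal/mol for a barrier and 0.3 kcal/mol for a gap, and eight gaps of ten move by 0.7 kcal/mol or less; among the 225 pairs with a called gap in the gas phase the order is the same in the conductor-like model of toluene for 211, the other way round for none and too close to call for 14; the count holds this pair too.

As for a further pair of this class, what the gap is in the gas phase serves as the estimate in the conductor-like model of toluene, and 0.7 kcal/mol is what eight of ten keep within; against a gap's 0.3 kcal/mol, a barrier's own median move is 0.9 kcal/mol: twice as much or more; these numbers leave aside how near the continuum model comes to the truth.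

With 0.2 kcal/mol, the move of this pair's gap lies within the 0.7 kcal/mol that eight of ten keep; the ethyl member has the lower barrier in the gas phase and in the conductor-like model of toluene alike: the order holds.

How often such an estimate holds was counted on some computed cases of the class; for further cases it may hold less often.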